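`COC(=O)c1ccc([C:3](=[O:1])[SiH:4](C)C)cc1`

As drawn, the acyl carbon C3 carries a benzene ring, a dimethylsilyl group bonded through Si4, and the carbonyl oxygen O1: `COC(=O)c1ccc([C:3](=[O:1])[SiH:4](C)C)cc1>>COC(=O)c1ccc([C:3][O:1][SiH:4](C)C)cc1`. The step drawn here, read from left to right, is a 1,2-shift of silicon from carbon to oxygen in an acylsilane. The molecule on the left is a benzene ring with two groups para to each other. One is a methyl ester, whose carbonyl carbon is bonded directly to a ring carbon. Its carbonyl oxygen stands beside a second oxygen, and that second oxygen carries the methyl group. The other group is the acylsilane unit. Here C3 is bonded to a ring carbon, doubly to O1 and singly to Si4. Si4 bears two methyl groups and one hydrogen, and its three bonds to carbon are those to C3 and to the two methyl carbons. O1 has C3 as its one neighbour. The molecule on the right is an isomer of the one on the left, and neither carries a formal charge. In it, C3 has two bonds as drawn, one to the ring carbon and one to O1, and it bears no hydrogen. It is a carbene carbon. O1 now has two neighbours and stands between C3 and Si4, and the molecule as a whole is a siloxycarbene. Si4 has two bonds to carbon, both to methyl groups, along with its bonds to O1 and hydrogen. One bond forms, Si4-O1, and one breaks, Si4-C3. C3-O1 drops to a single bond. The energies are electronic, in the gas phase; the two levels differ in how the energy is computed, not in the structures: the geometries are those of B3LYP-D3(BJ)/def2-SVP; by reaction energy is meant the difference between the reactant and the product, each at its lowest located minimum. For this step the calculation gives a reaction energy of 30.9 kcal/mol at B3LYP-D3(BJ)/def2-SVP and of 24.3 kcal/mol at ωB97M-V/def2-TZVP, a shift of -6.6 kcal/mol. Within the class, over 105 counted steps, the shift has a median of -6.6 kcal/mol, eight of ten from -6.9 kcal/mol to -6.3 kcal/mol; among those counted, this step lies inside that span. On a further step of the class, take 6.6 kcal/mol off the value at B3LYP-D3(BJ)/def2-SVP, and the result estimates that step's reaction energy at ωB97M-V/def2-TZVP, usually to within 0.3 kcal/mol, that span's farthest reach from its median; that margin is on the change of level alone. Worked on this step, 30.9 kcal/mol less 6.6 kcal/mol makes 24.3 kcal/mol: the value at ωB97M-V/def2-TZVP, to the tenth.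

How often such an estimate holds was counted on some computed cases of the class; for further cases it may hold less often.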